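Here is the step as drawn: `[Pd:1](<-[P:2](C1CCCCC1)(C1CCCCC1)C1CCCCC1)([C@H:5]([CH2:6]c1cccc(F)c1/C=C/c1ncc(N(C)C)cc1)C(OC)=O)[Br:3]>>[PdH:1]<-1(<-[CH:6](=[CH:5]1C(=O)OC)c1cccc(c1/C=C/c1ncc(cc1)N(C)C)F)([Br:3])<-[P:2](C1CCCCC1)(C1CCCCC1)C1CCCCC1`. Start at the dimethylamino group on the pyridine ring, cross that ring to the alkene link, step onto the benzene ring with its fluorine, then reach C6, which holds H6, and C5, which carries the methyl ester and sits on Pd1. Energies and coordinates rest on a neural network potential, OrbMol v2. The ligands on Pd1 at the start include tricyclohexylphosphine and bromide. Though it is not drawn, at the start H6 and C6 are already held by Pd1, an agostic contact. The drawing shows a beta-hydride elimination at palladium. As drawn, Pd1-H6 forms, and C6-H6 breaks; C6 joins Pd1 as part of the bound alkene. The bound alkene ends with its two groups on opposite sides of the double bond. At the start C5 stands across Pd1 from P2, at the end the former H6 from Br3; forms with the ligands rearranged were not computed.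

The forecaster saw a note on the starting form, the drawing and the kind of step, and no number. It reasoned that the start was already far along the path, with the carbon-hydrogen bond pre-stretched by its contact with the metal, so only a slide of H6 onto Pd1 remained, and it called the barrier small but not vanishing, given that the ester made C5 a tighter donor and the aryl on C6 had to swing into the plane. It liked H6 arriving opposite the weak bromide, with the alkene facing the phosphine, and it thought the electron-rich metal would push back into an alkene made a good acceptor by the ester. The crowded aryl and the large phosphine, it judged, would release some strain as the carbons flattened. It weighed the cost of the broken carbon-hydrogen bond and the lost contact against the new metal-hydride and alkene bonding plus the alkene's conjugation with ester and aryl, and settled on a slightly uphill step, close to thermoneutral. At the transition state it pictured a metal-hydrogen bond almost formed and a carbon-hydrogen bond well broken, as these steps have late, hydride-like saddles.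

Now the calculation. OrbMol v2 approximates ωB97M-V/def2-TZVPD, and a small network trained at this level on similar steps corrected its electronic energies. The electronic energies hold no zero-point energy, and a hydrogen moves in this step. Barriers start from the first minimum, in gas-phase electronic energy. This step has a barrier of 1.4 kcal/mol. One initial conformer lies behind the barrier. For the barrier the guess was 5.0 kcal/mol, 3.6 kcal/mol too high. The second minimum sits 1.8 kcal/mol below the first. For end minus start the forecast stood at 2.0 kcal/mol, 3.8 kcal/mol too high. In one direction, forward or back, the barrier lies near the method's error.

On to the geometry, first the frame around the metal. C5-C6 moves from 1.47 Å through 1.41 Å at the saddle point to 1.36 Å. Pd1-C5 comes to 2.14 Å at the saddle, against 2.05 Å in the first minimum and 2.29 Å in the second minimum. Pd1-C6 is 2.28 Å in the first minimum and 2.25 Å in the transition structure. Pd1-Br3 measures 2.49 Å at the saddle, against 2.44 Å in the first minimum and 2.54 Å in the second minimum. At the transition state Pd1-P2 reads 2.30 Å; it is 2.34 Å in the first minimum and 2.26 Å in the second minimum.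

Then the bonds being made and broken, set against the forecast. C6-H6 is 1.24 Å in the first minimum and 1.65 Å at the saddle point. On C6-H6 in the transition state the forecaster named 1.48 Å, which is 0.17 Å too short. At the saddle point Pd1-H6 is 1.56 Å, in the second minimum 1.53 Å. For Pd1-H6 at the transition state the forecast was 1.60 Å, 0.04 Å too long.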